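`[H]/[N:4]=[C:7](\N)N[O:1][C:2](=O)O`

Notes to self on the acyl shift. Four atoms make up the ring at the saddle point: O1, C2, N4 and C7. Start from the reactant `[H]/[N:4]=[C:7](\N)N[O:1][C:2](=O)O`. C7 carries three nitrogens: the imine nitrogen N4, a free amino group, and the nitrogen that is bonded to O1. O1 in turn holds the carboxyl carbon C2. In the product `N[C@:7]1([NH:4][C:2](=O)O)N[O:1]1` the carboxyl group sits on N4, and O1 is bonded to C7.

Reading the change off the drawings: C2-O1 breaks, C2-N4 forms, C7-O1 forms, and C7-N4 drops to a single bond. The product as drawn contains a three-membered ring of C7, O1 and the nitrogen between them, a ring the reactant does not have. The carboxyl group migrates from oxygen to nitrogen while the oxygen it leaves closes onto the central carbon.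

Questions to keep open while going through the energies. How high is the barrier for this step? How much does the number depend on the level chosen for the energy? What does the product cost against the reactant?

Convention before any number: what follows is electronic energy at B3LYP-D3(BJ)/def2-SVP in the gas phase wherever nothing else is named, with each barrier counted from the minimum at the reactant end of the path. The saddle point and both minima were optimised at that level; every other level below is a single point on those structures.

At the geometry's own level the step has a barrier of 52.1 kcal/mol in electronic energy above the minimum at the reactant end of the path at B3LYP-D3(BJ)/def2-SVP in the gas phase, and the two ends are separated by a reaction energy in electronic energy between the minima at the two ends of the path at B3LYP-D3(BJ)/def2-SVP in the gas phase that comes to 11.4 kcal/mol.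

Next, the same name minus its correction term, which yields a barrier of 53.0 kcal/mol in electronic energy above the minimum at the reactant end of the path at B3LYP/def2-SVP//B3LYP-D3(BJ)/def2-SVP in the gas phase. Against the home value, in electronic energy in the gas phase, the change from B3LYP-D3(BJ)/def2-SVP to B3LYP/def2-SVP//B3LYP-D3(BJ)/def2-SVP moves the barrier, counted from the minimum at the reactant end of the path, by 0.9 kcal/mol, which counts as about the same.

Then the next level, which returns a barrier of 53.1 kcal/mol in electronic energy above the minimum at the reactant end of the path at M06-2X/def2-TZVP//B3LYP-D3(BJ)/def2-SVP in the gas phase, along with a reaction energy in electronic energy between the minima at the two ends of the path at M06-2X/def2-TZVP//B3LYP-D3(BJ)/def2-SVP in the gas phase that comes to 7.8 kcal/mol. For the barrier, in electronic energy in the gas phase, the change from B3LYP-D3(BJ)/def2-SVP to M06-2X/def2-TZVP//B3LYP-D3(BJ)/def2-SVP moves the barrier, counted from the minimum at the reactant end of the path, by 1.0 kcal/mol, which counts as about the same.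

The remaining level comes out with a barrier of 49.5 kcal/mol in electronic energy above the minimum at the reactant end of the path at ωB97M-V/def2-TZVP//B3LYP-D3(BJ)/def2-SVP in the gas phase, and with a reaction energy in electronic energy between the minima at the two ends of the path at ωB97M-V/def2-TZVP//B3LYP-D3(BJ)/def2-SVP in the gas phase that comes to 7.2 kcal/mol. Set beside the home value, in electronic energy in the gas phase, the change from B3LYP-D3(BJ)/def2-SVP to ωB97M-V/def2-TZVP//B3LYP-D3(BJ)/def2-SVP lowers the barrier, counted from the minimum at the reactant end of the path, by 2.6 kcal/mol.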